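`C=[C:8]=[N+:9]=[C:7](N)[C-:5](C)C`

Student: When this open chain closes to a four-membered ring, what happens along the way, and how high is the climb?

Begin with the bonds, named by their labels. One new bond, C5-C8, forms, and it is the only bond that is made outright; nothing breaks. The open chain is `C=[C:8]=[N+:9]=[C:7](N)[C-:5](C)C` and the ring is `C=[C:8]1[N:9]=[C:7](N)[C:5]1(C)C`. Read the chain as drawn. C5 carries a formal negative charge and two methyl groups. It is bonded to C7, which bears the amino group. C7 is joined to N9, which carries the formal positive charge, and N9 is joined to C8, which holds a terminal methylene group. C5 and C8 are thus the two ends of a chain of four atoms, so joining them closes a ring of four atoms: C5, C7, N9 and C8. In the ring as drawn both formal charges are gone, and N9-C8 drops to a single bond.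

That leaves three things open. Where on the path does the transition state lie? Do the bond changes come in one go or in separate phases? And how high is the top?

Two conventions are needed for what comes next. For the bonds, the bond orders are of Wiberg's kind, in the IAO basis. For the heights, energies are given in electronic energy at B3LYP-D3(BJ)/def2-SVP in the gas phase, unless something else is named, and a barrier is counted from the minimum at the reactant end of the path.

Now walk from the chain toward the ring and keep your eye on the gap between the two chain ends, the carbon with the two methyl groups and the carbon with the methylene group. The calculation finds that 25% into the stretch of the path in which the bonds change, the electronic energy at B3LYP-D3(BJ)/def2-SVP in the gas phase stands at 28.5 kcal/mol above the minimum at the reactant end of the path; C5-C8 is 2.28 Å long (bond order 0.29).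

How are the changes spread over the path? According to the calculation, along the path the bonds change in one stage. As for the saddle point, the transition state lies at 37% of the stretch of the path in which the bonds change, and judged by how far the bond changes have come, the transition state is early.

The height of the top is your second question. The calculation gives a barrier of 29.7 kcal/mol in electronic energy above the minimum at the reactant end of the path at B3LYP-D3(BJ)/def2-SVP in the gas phase. With the energy taken again on the same geometries, it gives a barrier of 28.8 kcal/mol in electronic energy above the minimum at the reactant end of the path at ωB97M-V/def2-TZVP//B3LYP-D3(BJ)/def2-SVP in the gas phase.

Next look at the product end of the stretch, where the ring of four atoms is all but complete. What is there to check? The length of the new bond between the chain ends, its bond order, and the energy that remains above the open chain. At that end, 98% into the stretch of the path in which the bonds change, the electronic energy at B3LYP-D3(BJ)/def2-SVP in the gas phase stands at 6.8 kcal/mol above the minimum at the reactant end of the path; C5-C8 is 1.65 Å long (bond order 0.90).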